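Let us begin with what the forecaster could see, and what not. It had the two drawn molecules, the list of bonds that change, the method and the question. It had no energy, no length and no bond order from any calculation. You are in the same position for the next few minutes, so look at the structures with me.

Partner A is `Cl[c:6]1[cH:1][cH:9][cH:2]o1`, which bears C1, C2, C6 and C9, and partner B is `C=CC(=O)[CH:3]=[CH2:4]`, which bears C3 and C4. The whole reaction is `Cl[c:6]1o[cH:2][cH:9][cH:1]1.C=CC(=O)[CH:3]=[CH2:4]>>C=CC(=O)[C@H:3]1[C@@:6]2(Cl)O[C@H:2]([CH:9]=[CH:1]2)[CH2:4]1`. Which bonds are new? C6-C3 forms and C2-C4 forms, and the ring oxygen ends up as a bridge in the product `C=CC(=O)[C@@H:3]1[CH2:4][C@H:2]2[CH:9]=[CH:1][C@:6]1(Cl)O2`. Where do the substituents stand? C6 bears the chlorine and C3 bears the carbonyl group, while C2 carries only a hydrogen and C4 is a methylene end.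

Now the reasoning from the structures. The forecaster reasoned that the five-membered ring is a reluctant four-carbon partner, and it reasoned that this should put the barrier above that of an open-chain diene. It expected a further penalty in the free energy from two molecules becoming one. The forecaster judged the ketone a reasonably good two-carbon partner, since its carbonyl group was thought to stay conjugated with the reacting double bond.

What about the two new bonds? The forecaster expected them to be unequal. It reasoned that the carbonyl group would make C4 the electrophilic end, so that the bond from C4 to the unsubstituted C2 should be the shorter one at the saddle point. The other bond joins two substituted carbons, and the forecaster expected it to trail and to stay long. As for the position of the saddle point, the forecaster pictured it as central.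

That is all one can do by eye. What does the optimised saddle point look like? The reacting atoms form a ring of six atoms, in the exo arrangement and with the ketone's carbonyl group s-cis to the reacting C3-C4 double bond, and the structure has a single imaginary frequency of 473i cm-1. Take the bond between the substituted carbons: the geometry shows C6-C3 measuring 2.50 Å at the transition state. On this length, the forecast of 2.62 Å for C6-C3 was 0.12 Å too long, which counts as a hit. Its companion appears as C2-C4 measuring 1.91 Å. The forecast of 2.15 Å for C2-C4 was 0.24 Å too long.

How far have the bonds come? You need a convention here: bond orders are Wiberg bond orders in the IAO basis, at B3LYP-D3(BJ)/def2-SVP. By that count, C6-C3 has made 26% of its change in bond order at the transition state, and C2-C4 has made 57% of its change in bond order. Over the pair, the two forming bonds have made 41% of their change in bond order on average. The same analysis assigns a synchronicity of 0.62 at the transition state. Where on the path, then, does the saddle point sit? The blind forecast that the transition state would be central holds: the saddle point is central.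

Now the cost. One more convention comes with it: unless something else is named, an energy here is a free energy (harmonic, 1 atm) at ωB97X-D/def2-SVP on geometries from B3LYP-D3(BJ)/def2-SVP in the gas phase, and a barrier is counted from the separated molecules. You can split the electronic part between the molecules: the 18.9 kcal/mol of electronic energy to distort partner A, the 11.9 kcal/mol of electronic energy to distort partner B and the electronic interaction energy of -18.0 kcal/mol between them add up to the barrier of 12.8 kcal/mol in electronic energy above the separated molecules at B3LYP-D3(BJ)/def2-SVP in the gas phase. Between the two shares, the electronic distortion energy of partner A at B3LYP-D3(BJ)/def2-SVP in the gas phase, 18.9 kcal/mol, is larger than that of partner B, 11.9 kcal/mol. How much does the product give back? The two sides are linked by a reaction energy in free energy (harmonic, 1 atm) between the separate, relaxed molecules of the two sides at ωB97X-D/def2-SVP//B3LYP-D3(BJ)/def2-SVP in the gas phase that comes to -0.8 kcal/mol. And how high is the climb in the quantity that was asked for? The calculation arrives at a 30.8 kcal/mol barrier in free energy (harmonic, 1 atm) above the separated molecules at ωB97X-D/def2-SVP//B3LYP-D3(BJ)/def2-SVP in the gas phase. For this height, the blind forecast of 28.0 kcal/mol for the barrier in free energy (harmonic, 1 atm) above the separated molecules at ωB97X-D/def2-SVP//B3LYP-D3(BJ)/def2-SVP in the gas phase was 2.8 kcal/mol too low.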